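In `C/[C:9](CC#N)=[S+:8]\[O-:7].COC(=O)[CH:3]=[CH2:5]>>COC(=O)[C@@H:3]1[O:7][S:8][C@:9](C)(CC#N)[CH2:5]1`, the bonds to be made are C9-C5 and O7-C3, and the double bonds to be given up are C9-S8 and C5-C3.

The step drawn here, read from left to right, is a 1,3-dipolar cycloaddition of a sulfine (a thiocarbonyl oxide) to an alkene.

What are the two molecules? The sulfine is `C/[C:9](CC#N)=[S+:8]\[O-:7]`. Its carbon C9 carries a methyl group and a cyanomethyl group and is double-bonded to S8. S8 bears a formal positive charge and is singly bonded to O7, which bears a formal negative charge. The alkene is methyl acrylate, `[CH2:5]=[CH:3]C(=O)OC`. Its C3 carries one hydrogen and the methyl ester group, and C5 is the methylene end.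

Which atoms meet? The carbon end of the sulfine, C9, meets the methylene end of the alkene, C5, and C9-C5 forms. The oxygen end, O7, meets the carbon that carries the ester group, C3, and O7-C3 forms.

What becomes of the bonds already there? C9-S8 drops to a single bond, and C5-C3 drops to a single bond. S8-O7 is drawn as a single bond on both sides of the reaction, and the formal charges on S8 and O7 are gone from the drawn product.

What shape does the saddle point have? There the reacting atoms form a ring of five atoms, and the arrangement is endo, with the ester carbonyl group s-cis to the reacting C5-C3 double bond.

What is new in the product, `COC(=O)[C@H:3]1[CH2:5][C@@:9](C)(CC#N)[S:8][O:7]1`? It contains a saturated ring of five atoms: O7, S8, C9, C5 and C3. C3 now bears O7 as well as the ester group, and C9 now bears C5 as well as its methyl and cyanomethyl groups. Both carbons are stereocentres, with the configurations as drawn.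

Electronic energies in the gas phase, barriers from the separated molecules; both levels on geometries from B3LYP-D3(BJ)/def2-SVP.

Between B3LYP-D3(BJ)/def2-SVP and ωB97M-V/def2-TZVP this step's barrier moves by +10.8 kcal/mol: from 7.8 kcal/mol to 18.6 kcal/mol. For that change the class's median is +11.7 kcal/mol over 423 steps computed alike; eight of ten lie between +10.7 kcal/mol and +12.6 kcal/mol; this step lies inside that span. For a next step of this class computed alike: add the class's median to the barrier at B3LYP-D3(BJ)/def2-SVP and allow for 1.0 kcal/mol: so near the sum came to the barrier at ωB97M-V/def2-TZVP in eight of ten or more of these steps. For this step too the sum came within the allowance: 19.5 kcal/mol, 0.9 kcal/mol from its barrier at ωB97M-V/def2-TZVP.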